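In `COC(=O)[C:7](C#N)=[N+:8]=[N-:4].COC(=O)[CH:1]=[CH2:5]>>COC(=O)[C@@:7]1(C#N)[N:8]=[N:4][CH2:5][C@@H:1]1C(=O)OC`, C7-C1 and N4-C5 form, and C7-N8 and C1-C5 each drop to a single bond. Nothing is cut outright as drawn: every pair of atoms joined at the start stays joined at the end.

Take the partners one at a time. `COC(=O)[C:7](C#N)=[N+:8]=[N-:4]` is a diazo compound: C7 carries a methyl ester group and a cyano group and is tied by a double bond to N8, which bears a formal plus charge and is tied in turn to N4, which bears a formal minus charge. `[CH2:5]=[CH:1]C(=O)OC` is methyl acrylate: C1 carries the ester group and C5 is the methylene end of the alkene.

Which end goes where? C7 bonds to C1, the carbon with the ester, and N4 bonds to C5, the methylene end. The three-atom unit C7, N8, N4 thus spans the two-atom unit C1, C5, and a ring of five atoms closes, running C7, N8, N4, C5, C1.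

In the drawn product, `COC(=O)[C@H:1]1[CH2:5][N:4]=[N:8][C@:7]1(C#N)C(=O)OC`, the formal charges are gone, N8 and N4 are joined by a double bond, and C5 is a methylene group between N4 and C1. C7 now bears four different groups: the ester, the cyano group, N8 and C1. C1 bears the other ester, a hydrogen, C5 and C7. Both are stereocentres, and the two ester groups end up on neighbouring ring atoms. No bond inside the cyano group or the ester groups changes.

At the transition state of this step the reacting atoms form a ring of five atoms. How high is the barrier to reach it?

Each number in a solvent rests on single points at the gas-phase geometries, in electronic energy at B3LYP-D3(BJ)/def2-SVP, and is set against the gas phase; the barrier is counted from the complex of the two partners; up to 0.5 kcal/mol counts as about the same. For this addition the calculation finds a barrier of 23.1 kcal/mol in the gas phase. Acetonitrile lowers the barrier by 0.5 kcal/mol in the conductor-like model and lowers it by 1.2 kcal/mol in SMD: the first counts as about the same as in the gas phase. Toluene lowers the barrier by 0.3 kcal/mol in the conductor-like model and lowers it by 0.6 kcal/mol in SMD: the first counts as about the same as in the gas phase. In the conductor-like model the barrier comes out about the same in acetonitrile and in toluene: 0.2 kcal/mol apart. Charges are IAO charges. The labelled atoms are C7, the carbon with the ester and cyano groups, N8 and N4, the two nitrogens of the diazo unit, and C1 and C5, the two alkene carbons; at them C7-C1 and N4-C5 form, and C7-N8 and C1-C5 each drop to a single bond. Signs aside, the labelled atoms bear 0.26 e less charge at the transition state than at the reactant end of the path. In every 100 steps computed alike whose labelled atoms bear over 0.10 e less charge, signs aside, at the transition state, acetonitrile in the conductor-like model lowers the barrier in 31, raises it in 33 and leaves it about the same in 36: this step belongs to the 36 with about the same barrier; in SMD acetonitrile lowers this step's barrier.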